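Let me take the drawing apart, atom by atom. Here is the whole step: `FC(F)[N+:7]#[C-:6].CO[c:5]1[n:1][n:11][c:2](OC)[n:10][n:3]1>>CO[C@:5]12[C:6](=[N:7]C(F)F)[C@:2](OC)([N:11]=[N:1]1)[N:10]=[N:3]2`. I look at the ring on the left: `CO[c:5]1[n:1][n:11][c:2](OC)[n:10][n:3]1`. That ring has six atoms, four nitrogens and two carbons. The two carbons are C5 and C2, and each bears a methoxy group. C5 is bonded to N1 and N3. C2 is bonded to N11 and N10. N1 is joined to N11, and N3 is joined to N10, so two nitrogen pairs link the two carbons.

Next comes the small partner: `FC(F)[N+:7]#[C-:6]`. C6 is its terminal carbon. It has the formal minus charge, it is bonded to N7 alone, and no group sits on it. N7 has the formal plus charge and carries the difluoromethyl group. On the left, no bond joins C6 to the ring.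

Now the right side: `CO[C@:5]12[C:6](=[N:7]C(F)F)[C@:2](OC)([N:11]=[N:1]1)[N:10]=[N:3]2`. C6 is bonded to both C5 and C2, so two bonds form, C6-C5 and C6-C2. C6 is now a one-atom bridge between the two ring carbons. C5 and C2 each have four neighbours there: a methoxy oxygen, two nitrogens and C6. C6-N7 is drawn triple on the left and double on the right, and N7 keeps the difluoromethyl group. N3-N10 rises to a double bond, and so does N11-N1. C5-N3, C5-N1, N10-C2 and C2-N11 each drop to a single bond.

The step drawn here, read from left to right, is a [4+1] cycloaddition of an isocyanide to a 1,2,4,5-tetrazine.

I want numbers on this path now. What follows is electronic energy at B3LYP-D3(BJ)/def2-SVP in the gas phase, with each barrier counted from the complex of the two partners, wherever nothing else is named. Bond orders are Wiberg bond orders in the IAO basis and charges are IAO charges. The path runs in one stage.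

I start from the reactant end. Where does the transition state lie? 48% of the stretch of the path in which the bonds change lies before the transition state. How much of the change in the two new bonds has been made there? The two forming bonds have made 44% of their change in bond order at the transition state, on average: by that measure (under 40% early, over 60% late) it is central; where it lies on the way, in per cent of the stretch, is another measure.

I look at C6 and its two partners, C5 and C2. At 48% of the stretch of the path in which the bonds change, the electronic energy at B3LYP-D3(BJ)/def2-SVP in the gas phase is 27.4 kcal/mol above the complex of the two partners, with C6-C5 at 2.09 Å (bond order 0.33), C6-C2 at 1.95 Å (0.41).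

How high is the transition state? The calculation puts the climb at a barrier of 27.4 kcal/mol at B3LYP-D3(BJ)/def2-SVP in the gas phase, in electronic energy, above the complex of the two partners. Beside it stands a barrier of 28.9 kcal/mol at ωB97M-V/def2-TZVP//B3LYP-D3(BJ)/def2-SVP in the gas phase, in electronic energy, above the complex of the two partners.

I commit to that and walk on towards the product end. My eyes stay on C6, C5 and C2.

At 75% of the stretch of the path in which the bonds change, the electronic energy at B3LYP-D3(BJ)/def2-SVP in the gas phase is 19.1 kcal/mol above the complex of the two partners, with C6-C5 at 1.76 Å (bond order 0.68), C6-C2 at 1.64 Å (0.76). At 75% of that stretch the path is not yet at its end: the energy there lies 9.9 kcal/mol above the minimum at the product end of the path. The calculation gives a reaction energy of 9.2 kcal/mol at B3LYP-D3(BJ)/def2-SVP in the gas phase, in electronic energy, between the minima at the two ends of the path.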